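Question: for the ring contraction `O=[c:5]1[nH][cH:4][cH:7][nH:9]1>>[H]/[N:9]=[CH:7]/[CH:4]1N[C:5]1=O`, how high is the barrier, how long are the two reacting bonds at the saddle point, and where on the path does that saddle point lie?

The forecaster thought at once of a migration of the carbonyl carbon C5 from nitrogen to carbon. The drawn structures show what that means. In `O=[c:5]1[nH][cH:4][cH:7][nH:9]1` a ring of five atoms holds C5 between two nitrogen atoms. In `[H]/[N:9]=[CH:7]/[CH:4]1N[C:5]1=O` a ring of three atoms holds C5, C4 and the unlabelled nitrogen, and N9 stands outside it as an imine on C7. N9-C5 breaks and C5-C4 forms. The reacting atoms C5, C4, C7 and N9 form a ring of four atoms at the transition state.

The forecaster reasoned that the reactant is stabilised by delocalisation of both nitrogen lone pairs toward the carbonyl group. It reasoned that the small ring of the product would allow its nitrogen hardly any such conjugation, and that the imine would add nothing in return. The step was therefore expected to cost a great deal of energy. The forecaster concluded that a saddle point on so costly a path should resemble the product and so be late. For the forming bond the forecaster argued that C5 and C4 already lie close across the ring, so that the greater part of their approach should be done at the saddle point. The breaking bond was expected to be clearly stretched from its value in the ring, since the lone pair on N9 was thought to withdraw into the growing imine. The barrier was guessed as the energy cost of the reaction plus a small extra penalty.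

Now the calculation, geometry before energy. The new bond ends as C5-C4 at 1.50 Å at the product end of the path, and the optimised saddle point has C5-C4 at 2.10 Å at the transition state. The forecast of 1.85 Å for C5-C4 came out 0.25 Å too short. The bond that opens starts as N9-C5 at 1.39 Å at the reactant end of the path and is found as N9-C5 at 2.31 Å at the transition state. On this second distance, the forecast of 1.95 Å for N9-C5 came out 0.36 Å too short.

How far have the two bonds come? A word on terms: by bond order is meant the Wiberg bond order in the IAO basis, by charge the IAO charge, at B3LYP-D3(BJ)/def2-SVP. By that count C5-C4 has made 22% of its change in bond order at the transition state, while N9-C5 has made 84% of its change in bond order. On average the two forming and breaking bonds stand at 53% of their change in bond order. As to the place of the saddle point on the path, the blind forecast that the transition state would be late does not hold: the saddle point is central.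

The energy remains. The convention is this: barriers are counted from the minimum at the reactant end of the path; unless something else is named they are given in electronic energy, in the gas phase, at ωB97M-V/def2-TZVP//B3LYP-D3(BJ)/def2-SVP. The two ends of the path are separated by a reaction energy in electronic energy between the minima at the two ends of the path at ωB97M-V/def2-TZVP//B3LYP-D3(BJ)/def2-SVP in the gas phase that comes to 54.3 kcal/mol. The climb to the saddle point comes out as a barrier of 82.7 kcal/mol in electronic energy above the minimum at the reactant end of the path at ωB97M-V/def2-TZVP//B3LYP-D3(BJ)/def2-SVP in the gas phase. The blind forecast of 75.0 kcal/mol for the barrier in electronic energy above the minimum at the reactant end of the path at ωB97M-V/def2-TZVP//B3LYP-D3(BJ)/def2-SVP in the gas phase came out 7.7 kcal/mol too low.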